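What does this ring do, bond by bond, when it gives up its sulfur dioxide, and what barrier does the calculation find for that?

Start with the groups that sit at the reacting atoms, and keep the drawn reaction in view: `C[Si](C)(C)[C:7]1=[C:2](Cl)[CH2:9][S:6](=O)(=O)[CH2:5]1>>C[Si](C)(C)[C:7]([C:2](Cl)=[CH2:9])=[CH2:5].O=[S:6]=O`. As drawn, from left to right, this step is a cheletropic loss of sulfur dioxide from a 3-sulfolene to a diene.

The reactant is a ring of five atoms: S6, C5, C7, C2 and C9, in that order around it. S6 carries two oxygens, each joined by a double bond, and it stands between two methylene carbons, C5 and C9, each with two hydrogens. The other two ring atoms, C7 and C2, share the ring's carbon-carbon double bond. C7 carries the trimethylsilyl group, a silicon with three methyl groups, and C2 carries a chlorine atom. So the two sides of the ring differ: C5 has the silicon-bearing carbon as its neighbour, and C9 has the chlorine-bearing carbon.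

Now the bonds. Two bonds break, C9-S6 and C5-S6, and these are the two links that hold the sulfur in the ring. S6 departs with both its oxygens as sulfur dioxide. Among the carbons, C9-C2 rises to a double bond and C7-C5 rises to a double bond, while C2-C7 drops to a single bond. No bond forms between two atoms that were apart in the reactant: each change among the carbons is one of order. The carbon-silicon and carbon-chlorine bonds stay as drawn. The new molecule is an open chain of four carbons, C5, C7, C2 and C9, with two double bonds, and C5 and C9 are now methylene ends.

Geometries from B3LYP-D3(BJ)/def2-SVP; on them electronic energies in the gas phase, barriers from the reactant at its lowest located minimum. From B3LYP-D3(BJ)/def2-SVP to ωB97M-V/def2-TZVP this step's barrier goes from 20.1 kcal/mol to 34.9 kcal/mol: by +14.8 kcal/mol. Its class, 477 steps computed alike, has a median of +14.2 kcal/mol for that change, with eight of ten from +13.2 kcal/mol to +15.4 kcal/mol: this step lies inside that span. In eight of ten or more of these steps the class's median, added to the barrier at B3LYP-D3(BJ)/def2-SVP, gave the barrier at ωB97M-V/def2-TZVP to within 1.2 kcal/mol: on a next step of the class computed alike allow for that much. Tried on this step: 34.3 kcal/mol expected, 34.9 kcal/mol found at ωB97M-V/def2-TZVP: off by 0.6 kcal/mol, inside the allowance.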